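Which groups sit on or next to the reacting atoms of `[CH3:1][OH:5].Fc1cc(F)cc([C:7](C(F)F)=[O:9])c1>>[CH2:1]=[O:5].Fc1cc(F)cc([C@@H:7](C(F)F)[OH:9])c1`?

The step drawn here, read from left to right, is an uncatalysed transfer of two hydrogens from an alcohol to a carbonyl group.

What does the alcohol bring? It is methanol, `[CH3:1][OH:5]`. Its carbon C1 bears three hydrogens, one of which is H1, and its oxygen O5 bears H5. Neither C1 nor O5 carries any other group.

What does the carbonyl partner bring? It is the ketone `[O:9]=[C:7](c1cc(F)cc(F)c1)C(F)F`. Its carbon C7 is double-bonded to O9 and carries two groups: a difluoromethyl group, whose carbon bears two fluorines and one hydrogen, and a phenyl ring with a fluorine on each of its two meta positions. O9 bears nothing else.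

Which bonds break, and which form? On the alcohol, H1-C1 and O5-H5 break. On the ketone, H1-C7 and H5-O9 form. H1 crosses from carbon to carbon, and H5 crosses from oxygen to oxygen.

Which bonds change their order? C1-O5 rises to a double bond, and C7-O9 drops to a single bond. The carbon-fluorine bonds stand unchanged on both sides of the reaction as drawn.

What is new in the products? The alcohol has become formaldehyde, `[CH2:1]=[O:5]`, and C1 keeps two hydrogens. The ketone has become the secondary alcohol `[OH:9][C@@H:7](c1cc(F)cc(F)c1)C(F)F`. Its C7 now bears four different groups, a hydrogen, a hydroxyl group, the difluoromethyl group and the fluorinated ring, and it is drawn as one enantiomer.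

Electronic energies in the gas phase, barriers from the separated molecules; both levels on geometries from B3LYP-D3(BJ)/def2-SVP.

At M06-2X/def2-TZVP this step's barrier is 29.4 kcal/mol, at ωB97M-V/def2-TZVP 30.4 kcal/mol: a move by +1.0 kcal/mol. Among the 92 steps of its class computed alike the median move is +1.3 kcal/mol; between +0.9 kcal/mol and +1.6 kcal/mol lie eight of ten: this step lies inside that span. A next step of this class computed alike: its barrier at M06-2X/def2-TZVP plus the class's median, give or take 0.4 kcal/mol, is what to expect at ωB97M-V/def2-TZVP: it held in eight of ten or more of these steps. On this step itself 29.4 kcal/mol with the median added gives 30.7 kcal/mol, 0.3 kcal/mol from the 30.4 kcal/mol at ωB97M-V/def2-TZVP: within that allowance; without the median added the miss is 1.0 kcal/mol; this step is one of the 92 steps counted.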